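The groups come straight off the drawing: `C[C:3]1=[C:1](c2ccc(Br)cc2)[CH2:11][CH:8]=[CH:6][CH2:5]1>>C[c:3]1[c:1](-c2ccc(Br)cc2)[cH:11][cH:8][cH:6][cH:5]1.[H][H]`. As drawn, from left to right, this step is a loss of dihydrogen from a cyclohexa-1,4-diene to an arene. On the left stands one molecule, a six-membered carbon ring with two double bonds, C1-C3 and C6-C8. A methyl group sits on C3 and a para-bromophenyl ring on C1, and these two carbons flank the reacting ring positions: C3 is bonded to C5, and C1 is bonded to C11. C5 and C11 are the two ring methylene carbons, each carrying two hydrogens, and they stand opposite each other in the ring. The hydrogens that leave are H5 on C5 and H11 on C11. On the right stand two molecules. One is a biaryl, a benzene ring with the methyl group on one carbon and the para-bromophenyl ring on its neighbour. The other is dihydrogen, made of H11 and H5. The one new bond is H11-H5, and the bonds gone are H11-C11 and C5-H5. C11-C1, C11-C8, C3-C5 and C5-C6, drawn single on the left, gain double-bond character in the new benzene ring. C1-C3 and C6-C8, drawn double on the left, are ring bonds of that benzene ring on the right. Reaction energies are differences between the separate, relaxed molecules of the two sides; one set of geometries, optimised at B3LYP-D3(BJ)/def2-SVP, serves both levels; all energies are electronic energies in the gas phase. From B3LYP-D3(BJ)/def2-SVP to ωB97M-V/def2-TZVP this step's reaction energy goes from -1.2 kcal/mol to 1.6 kcal/mol; the shift is +2.8 kcal/mol; the two levels give the reaction energy opposite signs. Over 117 counted steps of this class, the median shift is +2.7 kcal/mol, with eight of ten between +2.3 kcal/mol and +3.5 kcal/mol; this step, one of those counted, lies inside that span. With a further step of this class in hand, the class's rule gives its reaction energy at ωB97M-V/def2-TZVP as the one at B3LYP-D3(BJ)/def2-SVP plus 2.7 kcal/mol; the margin is 0.8 kcal/mol (how far the span above reaches from its median); what the margin covers is the shift's spread among the counted steps, not the error of either level. For this step the rule yields -1.2 kcal/mol plus 2.7 kcal/mol, that is 1.5 kcal/mol, where ωB97M-V/def2-TZVP gives 1.6 kcal/mol, a gap of 0.1 kcal/mol, inside the margin.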